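Notes on this one, for later use. Start with what is drawn: `COC[C:9](CCC/[CH:4]=[CH:5]/[CH:2]=[CH2:6])=[CH2:3]>>COC[C@@:9]12CCC[C@@H:4]1[CH:5]=[CH:2][CH2:6][CH2:3]2`. C9 carries the methoxymethyl group and a three-carbon tether, and its double bond runs out to the bare methylene end C3. The far end of the tether sits on C4, which opens a conjugated chain running C4, C5, C2, C6 and stopping in the methylene end C6. As drawn, from left to right, this step is an intramolecular Diels-Alder reaction.

Two bonds form, C6-C3 and C4-C9. C2-C5 rises to a double bond, while C6-C2, C5-C4 and C3-C9 each drop to a single bond. The product as drawn has a five-membered ring fused to a six-membered ring. The ring fusion at the saddle point is cis.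

What would one guess from this alone? The forecaster reasoned that the alkene at C9 had no electron-withdrawing activation, so the match with the diene should be weak and the barrier high. It expected the new quaternary centre at C9 to push the barrier up as well. The forecaster argued that trading three pi bonds for one pi bond and two sigma bonds would be strongly downhill. It expected the cis-fused bicycle to take back part of that gain.

Now the energies. For these notes, energies are given in electronic energy at ωB97M-V/def2-TZVP//B3LYP-D3(BJ)/def2-SVP in the gas phase and a barrier is counted from the reactant at its lowest located minimum, unless something else is named. The saddle point stands at a 28.8 kcal/mol barrier above the reactant at its lowest located minimum, in electronic energy at ωB97M-V/def2-TZVP//B3LYP-D3(BJ)/def2-SVP in the gas phase. The blind forecast of 28.5 kcal/mol for the barrier in electronic energy above the reactant at its lowest located minimum at ωB97M-V/def2-TZVP//B3LYP-D3(BJ)/def2-SVP in the gas phase lies 0.3 kcal/mol under the calculated value and counts as a hit.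

Next, the kind of energy, one step at a time. Zero-point energy brings a 29.6 kcal/mol barrier above the reactant at its lowest located minimum, in electronic energy with zero-point energy at ωB97M-V/def2-TZVP//B3LYP-D3(BJ)/def2-SVP in the gas phase. Enthalpy brings a 28.2 kcal/mol barrier above the reactant at its lowest located minimum, in enthalpy at ωB97M-V/def2-TZVP//B3LYP-D3(BJ)/def2-SVP in the gas phase. Free energy opens with a 33.0 kcal/mol barrier above the reactant at its lowest located minimum, in free energy (harmonic, 1 atm) at ωB97M-V/def2-TZVP//B3LYP-D3(BJ)/def2-SVP in the gas phase. The low-mode treatment gives a 31.9 kcal/mol barrier above the reactant at its lowest located minimum, in free energy (low modes after Grimme, 1 atm) at ωB97M-V/def2-TZVP//B3LYP-D3(BJ)/def2-SVP in the gas phase.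

The standard state of a dissolved species is the reference concentration at which its free energy is counted. On that footing the harmonic treatment gives a 33.0 kcal/mol barrier above the reactant at its lowest located minimum, in free energy (harmonic, 1 M) at ωB97M-V/def2-TZVP//B3LYP-D3(BJ)/def2-SVP in the gas phase. The low-mode version gives a 31.9 kcal/mol barrier above the reactant at its lowest located minimum, in free energy (low modes after Grimme, 1 M) at ωB97M-V/def2-TZVP//B3LYP-D3(BJ)/def2-SVP in the gas phase.

Then the starting point of the count, back in electronic energy. The minimum at the reactant end of the path is a starting point of its own. Counted from there, the saddle point stands at a 24.6 kcal/mol barrier above the minimum at the reactant end of the path, in electronic energy at ωB97M-V/def2-TZVP//B3LYP-D3(BJ)/def2-SVP in the gas phase.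

Last, where the step leads. The path has a reaction energy that comes to -40.5 kcal/mol between the minima at the two ends of the path, in electronic energy at ωB97M-V/def2-TZVP//B3LYP-D3(BJ)/def2-SVP in the gas phase. The calculation also has a reaction energy that comes to -36.5 kcal/mol between the minima at the two ends of the path, in electronic energy at B3LYP-D3(BJ)/def2-SVP in the gas phase. This step has a reaction energy that comes to -37.9 kcal/mol between the reactant and the product, each at its lowest located minimum, in electronic energy at ωB97M-V/def2-TZVP//B3LYP-D3(BJ)/def2-SVP in the gas phase. The blind forecast of -34.0 kcal/mol for the reaction energy in electronic energy between the reactant and the product, each at its lowest located minimum at ωB97M-V/def2-TZVP//B3LYP-D3(BJ)/def2-SVP in the gas phase lies 3.9 kcal/mol over the calculated value.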